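`C/[CH:2]=[CH:5]/[CH:1]=[CH:4]/C#N.N#C[C:6]#[C:3]C#N`

A methyl group sits on C2 and a cyano group on C4, the two end carbons of the conjugated diene `C/[CH:2]=[CH:5]/[CH:1]=[CH:4]/C#N`; each of these carbons also bears one hydrogen, as do the inner carbons C5 and C1. In the alkyne `N#C[C:6]#[C:3]C#N`, C6 and C3 are joined by a triple bond, and each carries a cyano group and no hydrogen. The product as drawn is `C[C@@H:2]1[CH:5]=[CH:1][C@H:4](C#N)[C:3](C#N)=[C:6]1C#N`. As drawn, from left to right, this step is a Diels-Alder reaction with an alkyne as the dienophile. Two bonds form: C2-C6 joins the methyl-bearing end of the diene to one alkyne carbon, and C4-C3 joins the cyano-bearing end to the other. No bond breaks outright and no atom leaves its partner. C2-C5 drops to a single bond, and C1-C4 does likewise. C5-C1 rises to a double bond. C6-C3, a triple bond in the alkyne, is a double bond in the product. The product is a six-membered carbon ring. C2 and C4 are its two stereocentres, each drawn with a defined configuration. The new bond C4-C3 places cyano groups on adjacent ring carbons, while C2-C6 places the methyl-bearing carbon next to a cyano-bearing one. The comparison is of electronic energies in the gas phase; only the level of the energy changes: the geometries are those of B3LYP-D3(BJ)/def2-SVP; each reaction energy is taken between the separate, relaxed molecules of the two sides. This step's reaction energy reads -55.3 kcal/mol at M06-2X/def2-TZVP and -60.0 kcal/mol at ωB97M-V/def2-TZVP, a shift of -4.7 kcal/mol. Over 121 counted steps of this class, the median shift is -4.1 kcal/mol and eight of ten fall between -5.1 kcal/mol and -3.3 kcal/mol; this step is among those counted and lies inside that span. As to a further step of the class, take 4.1 kcal/mol off the value at M06-2X/def2-TZVP, and the result estimates its reaction energy at ωB97M-V/def2-TZVP, with a margin of 1.0 kcal/mol, as far as that span reaches from the median; the margin tells how well the one level can stand in for the other in this class, not how accurate either is. For this step the rule yields -55.3 kcal/mol less 4.1 kcal/mol, that is -59.4 kcal/mol, where ωB97M-V/def2-TZVP gives -60.0 kcal/mol, 0.6 kcal/mol away, inside the margin.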